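`CN=[C:7]=[N:10]C1CCCC1.[O:8]=[CH:4][OH:1]`

What does the group on N10 do to the step `CN=[C:7]=[N:10]C1CCCC1.[O:8]=[CH:4][OH:1]>>C/N=[C:7](/[NH:10]C1CCCC1)[O:8][CH:4]=[O:1]`? That is the cyclopentyl member. The trifluoromethyl member is the same step, with `C[N:3]=[C:7]=[N:10]C(F)(F)F` as the partner of `[O:8]=[CH:4][OH:1]`. The other nitrogen carries a methyl group in both members, and the acid is the same. Two bonds form, N10-H1 and C7-O8, and one breaks, O1-H1. Around the acid carbon, C4-O1 rises to a double bond and O8-C4 drops to a single bond, while N10-C7 drops to a single bond. The group that varies is bonded directly to N10, an atom that gains a bond in this step, and C7 is the neighbour of N10.

That opens several questions. Does the barrier change with the group, and in which direction? At the transition state, how far has H1 come over to N10, how far has it left O1, and how close has O8 got to C7? Where does the step end?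

The barrier comes before the bonds. Unless the sentence names something else, read every energy as electronic energy at ωB97M-V/def2-TZVP on geometries from B3LYP-D3(BJ)/def2-SVP in the gas phase and every barrier as measured from the complex of the two partners. In the calculation, going from the cyclopentyl member to the trifluoromethyl member raises the barrier in electronic energy above the complex of the two partners at ωB97M-V/def2-TZVP//B3LYP-D3(BJ)/def2-SVP in the gas phase by 3.8 kcal/mol, from 15.8 kcal/mol to 19.6 kcal/mol.

Now the two transition states. By bond order is meant the Wiberg bond order in the IAO basis, at B3LYP-D3(BJ)/def2-SVP. As for the place on the path, the transition state is central in both members. The group sits on N10, and N10-H1 is the bond to ask about now. Here, N10-H1 at the transition state of the trifluoromethyl member, 1.25 Å, is longer than that bond at the transition state of the cyclopentyl member, 1.12 Å, and the share of its change in bond order that N10-H1 has made at the transition state of the trifluoromethyl member, 50%, is smaller than that at the transition state of the cyclopentyl member, 67%. The hydrogen comes from O1, and O1-H1 is the next bond to ask about. For this bond, O1-H1 at the transition state of the cyclopentyl member, 1.43 Å, is longer than that bond at the transition state of the trifluoromethyl member, 1.23 Å, and the share of its change in bond order that O1-H1 has made at the transition state of the cyclopentyl member, 68%, is larger than that at the transition state of the trifluoromethyl member, 50%. That leaves C7-O8, the bond on the neighbouring atom, where O8 of the acid meets C7. The optimised structures have C7-O8 at the transition state of the trifluoromethyl member, 1.94 Å, is shorter than that bond at the transition state of the cyclopentyl member, 2.14 Å, and the share of its change in bond order that C7-O8 has made at the transition state of the trifluoromethyl member, 36%, is larger than that at the transition state of the cyclopentyl member, 23%.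

Each member can also be read on its own. Starting with the ring, at the transition state of the cyclopentyl member, C7-O8 is less advanced than N10-H1, and at the transition state of the cyclopentyl member, O1-H1 is further along than C7-O8. In the same structure, at the transition state of the cyclopentyl member, O1-H1 and N10-H1 are about equally far along. For the fluorinated partner, N10-H1 and O1-H1 are about equally far along at the transition state of the trifluoromethyl member.

Then the end of the path, with `C/N=C(/NC1CCCC1)OC=O` for the cyclopentyl member and `C/N=C(/NC(F)(F)F)OC=O` for the trifluoromethyl member. At these ends, the reaction energy in electronic energy between the minima at the two ends of the path at ωB97M-V/def2-TZVP//B3LYP-D3(BJ)/def2-SVP in the gas phase for the trifluoromethyl member, -3.9 kcal/mol, is higher than that for the cyclopentyl member, -6.2 kcal/mol.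

One more look at the barrier of each member. The cyclopentyl member has a barrier for the cyclopentyl member of 14.3 kcal/mol in electronic energy above the complex of the two partners at B3LYP-D3(BJ)/def2-SVP in the gas phase. The trifluoromethyl member has a barrier for the trifluoromethyl member of 17.1 kcal/mol in electronic energy above the complex of the two partners at B3LYP-D3(BJ)/def2-SVP in the gas phase.

And the N10-H1 distance at the transition state, set beside the barrier?

In this pair the lower barrier in electronic energy above the complex of the two partners at ωB97M-V/def2-TZVP//B3LYP-D3(BJ)/def2-SVP in the gas phase goes with the shorter N10-H1 distance at the transition state.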